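A: How high is the barrier to this step: `c1(ccccc1)C(c1ccccc1)C(=O)c1cc(c(O)c(OC[CH:1]=[CH2:7])[c:5]1)[N+](=O)[O-]>>[C@@H:1]1(COc2c(c([N+](=O)[O-])cc([c:5]12)C(C(c1ccccc1)c1ccccc1)=O)O)[CH2:7]`?

B: Read the drawing for me. What kind of step is this?

A: In kind, the step is a five-membered ring closure by an aryl radical on an allyl group.

B: Which bonds change?

A: C5, the ring carbon that carries no hydrogen, bonds to C1, the inner carbon of the allyl group, and C1-C5 forms. C7-C1 becomes a single bond, and C7 is a terminal methylene radical in the product. Nothing breaks as drawn.

B: What sits next to the reacting atoms?

A: On one side of C5 stands the ring carbon with the ether oxygen, which ties C1 to the ring through a methylene group. On the other side stands the ring carbon with the diphenylacetyl group. The nitro and hydroxyl groups stand on ring carbons that are not adjacent to C5.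

B: How close do C5 and C1 come at the transition state, and what has happened to the double bond there?

A: The transition state has a C1-C5 separation of 2.29 Å in the transition state, alongside a C7-C1 distance of 1.35 Å at the transition state.

B: And the same bonds on either side of it?

A: The reactant shows a C7-C1 length of 1.33 Å at the start of the path. The product has C7-C1 of length 1.48 Å at the path's end and a C1-C5 distance of 1.52 Å at the path's end.

B: Now the energy. What is the barrier, and where does the step finish?

A: As a convention, barriers count from the minimum at the start of the path, as gas-phase free energy (low modes treated after Grimme, at 298 K and 1 atm). Structures and energies were produced by OrbMol v2, a neural network potential. The step has a 2.1 kcal/mol barrier. It comes out with a -29.9 kcal/mol reaction energy between the minima at either end. The path was traced from one initial conformer. The potential stands in for ωB97M-V in def2-TZVPD.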